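`C[C@:6]1(c2ccncc2)[CH2:9][O:8][C:7]1=O>>C[C:6](c1ccncc1)=[C:7]=O.[CH2:9]=[O:8]`

`C[C@@:6]1(C(F)(F)F)[CH2:9][O:8][C:7]1=O>>C[C:6](C(F)(F)F)=[C:7]=O.[CH2:9]=[O:8]`

Read from left to right, both reactions drawn here are of one class: each is a [2+2] cycloreversion of a beta-lactone to a ketene and a carbonyl compound.

What stays the same in both reactions is the four-membered ring of the lactone: C6, the methylene carbon C9, the ring oxygen O8 and the carbonyl carbon C7. C6 is a quaternary carbon, bonded to C7, C9, a methyl group and one further group. Two ring bonds break, C6-C9 and O8-C7, and the ring comes apart into two molecules. No bond forms between atoms that were apart in the lactone. The two ring bonds that remain change instead: C6-C7 rises to a double bond, and C9-O8 rises to a double bond. The carbonyl oxygen stays on C7. The one group that changes stands on C6. The 4-pyridyl member has a pyridine ring there, joined through the carbon para to its nitrogen, and the trifluoromethyl member has a carbon bearing three fluorines. That puts the group directly on an atom that loses a bond. C6 is a stereocentre in the lactone and none in the ketene. C6 and C7 end up in the ketene, which keeps the methyl group and the changed group on C6, and C9 and O8 leave as formaldehyde.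

Which barrier is the lower is said only for gaps over 1.0 kcal/mol; both kinds of energy rest on the geometries computed at B3LYP-D3(BJ)/def2-SVP, and the harmonic frequencies are computed there too; all barriers here come from one level, B3LYP-D3(BJ)/def2-SVP, in the gas phase; a barrier means, for both members, the height above the reactant at its lowest located minimum; zero-point-corrected means that the zero-point energy of the harmonic vibrations is added to the electronic energy.

For the 4-pyridyl member the barrier in electronic energy is 57.0 kcal/mol, for the trifluoromethyl member it is 61.5 kcal/mol: the two lie 4.5 kcal/mol apart, and the 4-pyridyl member has the lower barrier.

In the zero-point-corrected energy the barrier is 53.2 kcal/mol for the 4-pyridyl member and 58.2 kcal/mol for the trifluoromethyl member: the two lie 5.0 kcal/mol apart, and the 4-pyridyl member has the lower barrier.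

The 4-pyridyl member's barrier moves by -3.8 kcal/mol from electronic energy to the zero-point-corrected energy, the trifluoromethyl member's by -3.3 kcal/mol; the gap, the trifluoromethyl member's barrier less the 4-pyridyl member's, goes from +4.5 kcal/mol to +5.0 kcal/mol: a move of 0.5 kcal/mol.

For the 170 pairs counted in this class, which 138 reactions make up, the median size of a barrier's move is 3.0 kcal/mol, that of a gap's move 0.2 kcal/mol; 0.5 kcal/mol or less holds for eight of ten gaps; among the 129 pairs with a called gap in electronic energy the order is the same in the zero-point-corrected energy for 124, the other way round for none and too close to call for 5; this pair is one of those counted.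

When a further pair of the class is taken up, carry the gap over from electronic energy to the zero-point-corrected energy unchanged and allow 0.5 kcal/mol, which covers eight cases of ten; a barrier by itself moves by 3.0 kcal/mol in the median, at least twice as far as a gap (0.2 kcal/mol); how true the harmonic treatment is lies outside these numbers.

With 0.5 kcal/mol, the move of this pair's gap lies within the 0.5 kcal/mol that eight of ten keep; the pair's order holds: the 4-pyridyl member has the lower barrier in electronic energy and in the zero-point-corrected energy.

How often such an estimate holds was counted on some computed cases of the class; for further cases it may hold less often.

Outside that comparison, on the same geometries, the more reliable ωB97M-V/def2-TZVP gives electronic barriers of 64.2 kcal/mol for the 4-pyridyl member and 65.1 kcal/mol for the trifluoromethyl member. By those values the two barriers are too close to rank.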